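The first reaction is drawn as `C#CC[CH2:5][NH:7][CH:1]=O>>[H]/[N:7]=[CH:5]\CC#C.O=[CH2:1]`, and the second reaction as `C/[C-:12]=[NH+:8]/[C:9](C)=O.[CH4:11]>>C[CH:9]=O.C[C:12](=[NH:8])[CH3:11]`. Of the two, the break-up of a butynyl formamide into an imine and formaldehyde and the reaction of a charge-separated acetyl compound with methane, which has the higher barrier in electronic energy, which the higher barrier in free energy, and is it the same reaction both times?

The first reaction starts from one neutral molecule, a formamide. Its formyl carbon, C1, carries a doubly bonded oxygen and one hydrogen and is joined by a single bond to N7. N7 bears one hydrogen of its own and links the formyl group to a chain of four carbon atoms. That chain begins at the methylene carbon C5, which holds H5 and one hydrogen besides. A second methylene group stands next to C5, and the chain ends in a terminal alkyne, a carbon-carbon triple bond with a hydrogen at its tip. Four bonds change in this step. C1-H5 forms and C5-H5 breaks: H5 passes from C5 to C1 inside the same molecule. C1-N7 breaks, which severs the formyl carbon from the chain. N7-C5 rises to a double bond. The reacting atoms C1, N7, C5 and H5 form a ring of four atoms at the transition state. What stands at the end is two molecules in place of one. C1, with its oxygen, its own hydrogen and the former H5, is formaldehyde. The remainder is an imine: N7 bears one hydrogen and is doubly bonded to C5, and C5 bears one hydrogen and the rest of the chain. The alkyne end and the second methylene group pass through unchanged; none of their bonds forms or breaks.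

The second reaction starts from two molecules. One is methane, with C11 at its centre and H11 among its four hydrogens. The other is a neutral compound drawn with separated charges. Its C12 carries a methyl group and a formal minus charge. N8 carries one hydrogen and a formal plus charge, and a double bond is drawn between C12 and N8. N8 is also joined by a single bond to C9, the carbonyl carbon of an acetyl group, which holds a methyl group and a doubly bonded oxygen. Two bonds form and two break. C11-C12 forms and C11-H11 breaks: methane is divided, its methyl group going to C12. C9-H11 forms and N8-C9 breaks: the acetyl group leaves nitrogen and takes up the former H11 on C9. The reacting atoms C11, C12, N8, C9 and H11 form a ring of five atoms at the transition state. Two molecules stand at the end here too, and neither is a starting molecule. The acetyl group with H11 is acetaldehyde. C12 now holds two methyl groups, one of them the methyl group of C11, and a double bond to N8, which bears one hydrogen: this is the imine of acetone, drawn with no formal charges. A methyl group and a hydrogen that were bound to each other in methane end on two different carbon atoms and in two different molecules.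

Side by side, the drawings share a frame. Each reaction cuts a single bond between nitrogen and a carbonyl carbon, and that same carbon takes up a hydrogen brought from another carbon. Each ends with an aldehyde and an imine whose nitrogen bears one hydrogen. In each the atoms that change their bonds make up a ring at the transition state, with hydrogen as one member of the ring. The drawings also part in many points. The hydrogen that moves stays inside one molecule in the first reaction and comes from a partner in the second reaction. The ring has four atoms in the first reaction and five in the second. The second reaction alone builds a new carbon-carbon bond, and it alone begins with formal charges. The first reaction alone carries a triple bond, a bystander to every change. One molecule becomes two in the first reaction, while two become two different ones in the second.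

For the two drawings side by side, the second reaction starts from two molecules, the first reaction from one; in both a hydrogen is among the atoms whose bonds form or break. All barriers here stand at ωB97M-V/def2-TZVP on geometries from B3LYP-D3(BJ)/def2-SVP in the gas phase; the first reaction's barriers are counted from the minimum at the reactant end of the path, the second's from the separated molecules. Zero-point and thermal terms come from a frequency calculation at B3LYP-D3(BJ)/def2-SVP, at 298.15 K. The barrier of the first reaction, kind by kind, in kcal/mol: 89.9 (electronic energy), 85.4 (with zero-point energy), 85.3 (enthalpy), 86.2 (free energy, harmonic, 1 atm), 85.7 (free energy, low modes after Grimme, 1 M). From electronic energy to free energy, the second reaction's barrier in kcal/mol reads 84.4 (electronic energy), 81.8 (zero-point energy added), 81.5 (enthalpy), 89.7 (free energy, harmonic, 1 atm), 88.3 (free energy, low modes after Grimme, 1 M). At 298.15 K a move of the standard state from 1 atm to 1 M takes 1.9 kcal/mol (RT ln 24.46) off a free-energy barrier where two molecules become one saddle point, as in the second reaction; where one species goes in, as in the first reaction, it changes nothing. What is left of the last step once the standard state is set aside, -0.5 in the first reaction and +0.5 kcal/mol in the second, is the low modes' treatment after Grimme.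

With the formamide on one side and methane and its charged partner on the other, the first reaction's barrier is the higher by 5.5 kcal/mol in electronic energy and the lower by 2.6 kcal/mol in free energy (low modes after Grimme, 1 M): the two have changed places. One reaction moves a hydrogen inside a single molecule, the other divides methane between two carbon atoms of its partner. Zero-point energy changes the first reaction's barrier less the second's by -1.9, the step to enthalpy by +0.2, the step to free energy by -7.3 and the last step by +0.9 kcal/mol: -8.1 kcal/mol in all, from +5.5 kcal/mol in electronic energy to -2.6 kcal/mol in free energy (low modes after Grimme, 1 M); a plus raises the first reaction's barrier against the second's. No other step moves the gap as far as the step to free energy does; the parts of the step to free energy and of the last step have opposite signs. For the ring of four atoms and the ring of five atoms, going from enthalpy to free energy (harmonic, 1 atm) moves the second reaction's barrier by +8.2 and the first reaction's by +0.9 kcal/mol: the second reaction's step is the higher by 7.3 kcal/mol. One molecule goes in and one structure stands at the saddle point in the formamide's break-up. Of the first reaction's step of +0.9 kcal/mol from enthalpy to free energy (harmonic, 1 atm), translation gives 0.0, rotation 0.0, the vibrations +0.9 kcal/mol. Methane and its partner are two molecules that are one structure at the saddle point. The second reaction: translation +10.0, rotation +2.6, vibrations -4.4 kcal/mol: together the step of +8.2 kcal/mol from enthalpy to free energy (harmonic, 1 atm). Read across the single formamide and the methane pair, translation and rotation, the motion of whole molecules, move the second reaction's barrier by +12.6 and the first reaction's by 0.0 kcal/mol: in the second reaction the vibrations give back a part of what the lost motion costs. For the formamide and the methane pair, the step from enthalpy to free energy is the higher for the reaction from two molecules, as in 100 of 100 pairs of this kind. At the saddle point the two partners are one structure: what were free motions of two whole molecules are vibrations of one; that costs entropy, and so free energy at 298.15 K. Reaction by reaction, the step that moves the barrier most is the step from electronic energy to electronic energy with zero-point energy in the first reaction (-4.5 kcal/mol) and the step from enthalpy to free energy (harmonic, 1 atm) in the second (+8.2 kcal/mol).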